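`[CH:1]#[N+:2][NH-:5].CC(=O)N[C:7](C)=[CH2:3]`

Two bonds have to be made, C1-C7 and N5-C3, in this reaction: `[CH:1]#[N+:2][NH-:5].CC(=O)N[C:7](C)=[CH2:3]>>CC(=O)N[C@:7]1(C)[CH:1]=[N:2][NH:5][CH2:3]1`. The step drawn here, read from left to right, is a 1,3-dipolar cycloaddition of a nitrile imine to an alkene. The left-hand partner is a chain of three atoms: C1 carries one hydrogen and a triple bond to N2, N2 carries the formal plus charge, and N5 carries one hydrogen and the formal minus charge. The other partner is an acetamide whose nitrogen sits on the alkene carbon C7. C7 also carries a methyl group, and its double bond runs to C3, a methylene end. The product is a single molecule with no formal charges, built on a five-membered ring of C1, N2, N5, C3 and C7. C1-C7 is a new bond between the carbon end of the chain and the substituted alkene carbon. N5-C3 is a new bond between the nitrogen end of the chain and the methylene end. C1-N2 is drawn triple on the left and double on the right, and C7-C3 drops to a single bond. C7 now bears four different groups, the methyl group, the acetamide nitrogen, C1 and C3, and is drawn with one configuration. The comparison is of electronic energies in the gas phase; both levels are run on one set of geometries, from B3LYP-D3(BJ)/def2-SVP; reaction energies are differences between the separate, relaxed molecules of the two sides. At B3LYP-D3(BJ)/def2-SVP this step's reaction energy is -58.2 kcal/mol; at B3LYP-D3(BJ)/def2-TZVP it is -53.0 kcal/mol; that is a shift of +5.2 kcal/mol. For this class (323 counted steps), the median shift is +6.8 kcal/mol, with eight of ten between +5.8 kcal/mol and +9.1 kcal/mol; among those counted, this step lies under that span. For a further step of this class, its reaction energy at B3LYP-D3(BJ)/def2-SVP plus 6.8 kcal/mol stands for the one at B3LYP-D3(BJ)/def2-TZVP, allowing 2.3 kcal/mol, that span's farthest reach from its median; that margin is on the change of level alone. For this step the rule yields -58.2 kcal/mol plus 6.8 kcal/mol, that is -51.4 kcal/mol, against -53.0 kcal/mol at B3LYP-D3(BJ)/def2-TZVP; the difference, 1.6 kcal/mol, is inside the margin; a step beyond the span's end nearer the median can still lie inside the margin, which is the span's longer side. On the same geometries the more reliable ωB97M-V/def2-TZVP gives this step a reaction energy of -64.9 kcal/mol.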